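`C=[C:2](N)/[C:1](=[C:5](\C)N)[NH2:3]`

C5-C2 has to form and C1-C2 has to break; read them off the reaction as drawn: `C=[C:2](N)/[C:1](=[C:5](\C)N)[NH2:3]>>C=[C:2](N)[C:5](C)(N)[C-:1]=[NH2+:3]`. Its class: steps of two public data sets, computed anew, in which bonds between the same elements form, break and change their order in the same pattern.

What do you have in front of you on the left? A neutral diene with no formal charge on any atom. One carbon-carbon double bond runs from a methylene end to C2, the other joins C1 to C5, and the single bond C1-C2 links the two.

Now, what sits at the reacting atoms? C2 carries an amino group and the methylene end. C1 carries the amino group whose nitrogen is N3. C5 carries an amino group and a methyl group. That gives you three amino groups in all, one on each of these carbons, and you should note that none of them is lost in this step.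

What has to happen? C2 moves from C1 to its neighbour C5, and it takes its amino group and its methylene end with it. C1-C2 breaks and C5-C2 forms. In the same step, C1-C5 drops to a single bond and C1-N3 rises to a double bond.

What is new in the product, `C=[C:2](N)[C:5](C)(N)[C-:1]=[NH2+:3]`? C5 now bears four single bonds: to C1, to C2, to its amino group and to its methyl group. C1 is bonded to C5 and N3 alone and bears a formal negative charge, while N3, with its two hydrogens, bears a formal positive charge.

And at the saddle point? There, three of the four labelled atoms, C1, C2 and C5, form a ring, and C1-N3, a bond that changes, lies outside it.

The geometries come from B3LYP-D3(BJ)/def2-SVP; the barriers, electronic energies in the gas phase, count from the minimum at the reactant end of the path. At M06-2X/def2-TZVP this step's barrier is 67.6 kcal/mol, at ωB97M-V/def2-TZVP 66.9 kcal/mol: a move by -0.7 kcal/mol. That move has a median of -0.3 kcal/mol in its class (116 steps computed alike) and runs from -1.1 kcal/mol to +0.6 kcal/mol in eight of ten: this step lies inside that span. Between M06-2X/def2-TZVP and ωB97M-V/def2-TZVP the class's median move is small, -0.3 kcal/mol: on a next step of this class computed alike it is the allowance that counts: 0.9 kcal/mol around the barrier at M06-2X/def2-TZVP with the median added, as in eight of ten or more of these steps. This step's own sum, 67.3 kcal/mol, misses its barrier at ωB97M-V/def2-TZVP by 0.4 kcal/mol: within the allowance; taken as it is, the barrier at M06-2X/def2-TZVP misses that at ωB97M-V/def2-TZVP by 0.7 kcal/mol; this step is itself among the 116 steps counted.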